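On the drawing, a phenyl ring sits on the middle nitrogen of one partner and a methyl group sits on each end of the triple bond of the other: `c1ccc([N+:3](=[NH:8])[NH-:9])cc1.C[C:1]#[C:2]C>>C[C:1]1=[C:2](C)[NH:9][N:3](c2ccccc2)[NH:8]1`.

As drawn, from left to right, this step is a 1,3-dipolar cycloaddition of an azimine to an alkyne.

The azimine `[NH:8]=[N+:3]([NH-:9])c1ccccc1` is a chain of three nitrogens. Its middle atom, N3, bears the phenyl ring and the formal positive charge. N3 is double-bonded to N8, which carries one hydrogen, and single-bonded to N9, which carries one hydrogen and the formal negative charge. The alkyne `C[C:1]#[C:2]C` is a chain of four carbons, with C1 and C2 as its two triple-bonded atoms, each holding one methyl group. Two bonds form: N8-C1 and N9-C2. N8-N3 drops to a single bond, and C1-C2 drops to a double bond. The product `CC1=C(C)NN(c2ccccc2)N1` is a neutral five-membered ring of three nitrogens and two carbons.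

The zero of every barrier is the separated molecules; all barriers rest on electronic energies from B3LYP-D3(BJ)/def2-SVP; nothing was optimised in a solvent model: the gas-phase geometries are kept, and the energy in such a model is computed on them as they are.

This step's barrier stands at 19.3 kcal/mol in the gas phase and at 19.0 kcal/mol in a conductor-like polarizable continuum model of toluene: the change of medium shifts the barrier by -0.3 kcal/mol.

In the class as counted, 406 steps, the barrier shifts by a median of +2.0 kcal/mol, in eight of ten steps by +0.8 kcal/mol to +3.3 kcal/mol; this step is one of the counted; it lies below that span.

Should a further step of the class come up, to get the barrier in the conductor-like model of toluene, add 2.0 kcal/mol to the one in the gas phase, the margin being 1.3 kcal/mol, the span's greatest distance from the median; what the margin covers is the shift's spread among the counted steps, not a model's error; with 1.3 kcal/mol of margin on 2.0 kcal/mol, eight cases of ten share the sign of the shift, while its size runs from +0.8 kcal/mol to +3.3 kcal/mol.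

This step's barrier by the rule is 19.3 kcal/mol plus 2.0 kcal/mol, which is 21.3 kcal/mol, and the calculation in the conductor-like model of toluene has 19.0 kcal/mol, a distance of 2.3 kcal/mol, outside the margin; with nothing added the gap would be 0.3 kcal/mol: on this step the rule does worse than leaving the barrier as it is.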